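The forecaster saw the structures and the bonds that change, and it saw no number of the calculation. The step as drawn is `O[N:1]=[CH2:5].CC(C)[CH:7](C)[NH2:3]>>O[NH:1][CH3:5].[H]/[N:3]=[C:7](/C)C(C)C`. Partner A is `CC(C)[CH:7](C)[NH2:3]`, which bears N3, H3, C7 and H7, and partner B is `[CH2:5]=[N:1]O`, which bears N1 and C5. In partner A, C7 carries a methyl group, an isopropyl group, H7 and the nitrogen N3, and N3 carries H3. In partner B, N1 carries a hydroxyl group and is joined by a double bond to the methylene carbon C5. H7 moves from C7 to N1, and H3 moves from N3 to C5. Two bonds form, C5-H3 and N1-H7, and two break, N3-H3 and C7-H7. C7-N3 rises to a double bond, and C5-N1 drops to a single bond. The six atoms C7, H7, N1, C5, H3 and N3 make up the ring of the transition state.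

The forecaster reasoned that H7 on C7 should be hydride-like and that H3 on N3 should be protic. A hydride would go most favourably to the electrophilic carbon of an acceptor and a proton to its nitrogen. The forecaster concluded that the pairing here would be reversed, with the hydride-like H7 landing on N1 and the protic H3 on C5. The forecaster argued that this mismatch would deny the transition state clean charge separation. The forecaster thought the hydroxyl group on N1 should add electron density at the accepting nitrogen, which is probably mistaken: the oxygen withdraws density from N1 by induction, and its π donation goes mainly to C5. The forecaster expected a barrier above the complex higher than that of a well-matched transfer hydrogenation. The forecaster judged that the step should be close to thermoneutral. Both hydrogens should then stand roughly midway at the transition state, and that position should make the transition state central. The forecaster inferred from this midway position a length for the breaking C7-H7 and one for the forming N1-H7.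

The calculation now takes over from the structures. The level is B3LYP-D3(BJ)/def2-SVP in the gas phase and the energies are given in electronic energy, unless something else is named; a barrier is counted from the complex of the two partners. The calculation finds a barrier in electronic energy above the complex of the two partners at B3LYP-D3(BJ)/def2-SVP in the gas phase that comes to 45.3 kcal/mol. The blind forecast of 40.0 kcal/mol for the barrier in electronic energy above the complex of the two partners at B3LYP-D3(BJ)/def2-SVP in the gas phase was 5.3 kcal/mol too low. The two ends of the path are separated by a reaction energy of 0.5 kcal/mol in electronic energy between the minima at the two ends of the path at B3LYP-D3(BJ)/def2-SVP in the gas phase. The saddle point carries a single imaginary frequency of 1576i cm-1. Along the path the bonds change in one stage. Of the stretching of the four forming and breaking bonds in the imaginary mode, C7-H7 makes up 29%, and of the stretching of the four forming and breaking bonds in the imaginary mode, C5-H3 makes up 26%.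

Attention turns to the frontier orbitals of the two molecules. Partner A offers the HOMO of partner A at -6.3 eV and the LUMO of partner A at 1.2 eV. Partner B offers the HOMO of partner B at -7.3 eV and the LUMO of partner B at -0.2 eV. The gap from the HOMO of partner B to the LUMO of partner A, 8.5 eV, is larger than the gap from the HOMO of partner A to the LUMO of partner B, 6.1 eV. For all that concerns electrons in the bonds and on the atoms, bond orders are Wiberg bond orders in the IAO basis and charges are IAO charges. Partner A has given up 0.22 e of charge at the transition state, and partner B has taken up 0.22 e of charge at the transition state. On the atoms themselves, partner A has a charge of -0.56 e on N3 at the reactant end of the path beside a charge of -0.44 e on N3 at the transition state. Partner B has a charge of -0.15 e on C5 at the reactant end of the path beside a charge of -0.30 e on C5 at the transition state.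

The geometry comes next, taken one hydrogen at a time. On the side of H7, the path has C7-H7 measuring 1.11 Å at the reactant end of the path and C7-H7 measuring 1.45 Å at the transition state. The forecast of 1.38 Å for C7-H7 was 0.07 Å too short, which counts as a hit. At the receiving atom N1 stand N1-H7 measuring 1.03 Å at the product end of the path and N1-H7 measuring 1.21 Å at the transition state. The forecast of 1.32 Å for N1-H7 was 0.11 Å too long. The second hydrogen, H3, leaves N3 with N3-H3 measuring 1.02 Å at the reactant end of the path and N3-H3 measuring 1.21 Å at the transition state. N1-H7 at the transition state, 1.21 Å, and N3-H3, 1.21 Å, are about the same. At the carbon C5, the structures have C5-H3 measuring 1.47 Å at the transition state and C5-H3 measuring 1.11 Å at the product end of the path.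

The last question is how far each change has come in the saddle-point structure. For the hydrogen that arrives at C5, the bond order of C5-H3 at the transition state, 0.37, is smaller than that of N1-H7, 0.58. For the two bonds being given up, the bond order of N3-H3 at the transition state, 0.57, is larger than that of C7-H7, 0.33. The heavy-atom framework shows a C7-N3 bond order of 1.32 at the transition state and a C5-N1 bond order of 1.29. C7-H7 stands at 64% of its change in bond order, and N3-H3 stands at 39% of its change in bond order. N1-H7 stands at 66% of its change in bond order, and C5-H3 stands at 39% of its change in bond order. The four forming and breaking bonds have made 52% of their change in bond order on average, with a synchronicity of 0.83 at the transition state. The blind forecast that the transition state would be central holds: this is a central transition state. This step's barrier is better taken from ωB97M-V/def2-TZVP, which on the same geometries gives 54.9 kcal/mol.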